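Start with what the forecaster could see, and with what stayed hidden. It had the two drawn structures, the list of bonds that change, and the method to be used. It had no energy, no length and no bond order from the calculation. You are in the same position for the next few minutes, so look at the structures with me.

The reactant is `N#[C:9][NH:1]C[CH:6]=[O:2]` and the product is `N#[C:9][O:2][CH:6]1C[NH:1]1`. What has to happen? N1-C6 forms, and this closes the three-membered ring that you see in the product. C9-O2 forms, and this puts the cyano group on oxygen. N1-C9 breaks, and the cyano group leaves the nitrogen that carried it. C6-O2 drops to a single bond. The cyano carbon is handed across from N1 to O2 while N1 takes hold of the former aldehyde carbon.

How did the forecaster reason from there? The forecaster argued that the cyano carbon would be a weak electrophile, because the neighbouring nitrogen should feed electron density into it. The forecaster judged the carbonyl oxygen to be a poor nucleophile. It reasoned that the cyano carbon would have to bend away from its linear arrangement to take up the oxygen. All of this, in the forecaster's view, should make the climb costly, and it guessed a barrier on that ground. The forecaster thought the product side should lie above the reactant side, and it inferred that the saddle point would come late. For such a saddle point it expected the breaking N1-C9 bond to be stretched a good way and the forming C9-O2 bond to be partly closed, and it guessed the same length for both.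

Now to the computed saddle point. Its reacting atoms N1, C6, O2 and C9 form a ring of four atoms, and the optimised structure has a single imaginary frequency of 544i cm-1. Which of the bonds do you ask about at this point? Take the new bond to oxygen, where the geometry shows C9-O2 measuring 1.62 Å at the transition state. The forecast of 1.80 Å for C9-O2 came out 0.18 Å too long. Next to it stands the bond that the cyano group gives up, with N1-C9 measuring 1.54 Å, against N1-C9 measuring 1.33 Å at the reactant end of the path. On this second length, the blind forecast of 1.80 Å for N1-C9 at the transition state came out 0.26 Å too long.

Lengths alone do not tell you how far each bond has come, and for that you need bond orders. A word on the convention: by bond order is meant the Wiberg bond order in the IAO basis, by charge the IAO charge, at B3LYP-D3(BJ)/def2-SVP. For the ring closure, N1-C6 has made 78% of its change in bond order at the transition state. For the transfer of the cyano group, C9-O2 has made 52% of its change in bond order, and N1-C9 has made 38% of its change in bond order. Where does that put the set as a whole? On average the three forming and breaking bonds stand at 56% of their change in bond order. As to the place of the saddle point on the path, the blind forecast that the transition state would be late does not hold: the transition state is central.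

What remains is the height of the climb. You need the convention for energies here: the level is ωB97M-V/def2-TZVP//B3LYP-D3(BJ)/def2-SVP in the gas phase and the energies are given in electronic energy, unless something else is named; a barrier is counted from the minimum at the reactant end of the path. The two ends of the path are separated by a reaction energy of 29.6 kcal/mol in electronic energy between the minima at the two ends of the path at ωB97M-V/def2-TZVP//B3LYP-D3(BJ)/def2-SVP in the gas phase. And how high is the pass between them? The calculation gives a barrier in electronic energy above the minimum at the reactant end of the path at ωB97M-V/def2-TZVP//B3LYP-D3(BJ)/def2-SVP in the gas phase that comes to 76.7 kcal/mol. The blind forecast of 50.0 kcal/mol for the barrier in electronic energy above the minimum at the reactant end of the path at ωB97M-V/def2-TZVP//B3LYP-D3(BJ)/def2-SVP in the gas phase came out 26.7 kcal/mol too low.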